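Look at the reactant as drawn, `C[CH2:8][C@H:6](C=O)[N+:5](C)(C)[O-:7]`, and start at C6. This carbon carries the aldehyde group and the positively charged nitrogen N5, and N5 bears two methyl groups and the negatively charged oxygen O7. Next door sits C8, which carries a methyl group and, among its hydrogens, H8. What has to change on the way to `C/[CH:8]=[CH:6]/C=O` and `C[N:5](C)[OH:7]`? The H8-O7 bond forms, the H8-C8 bond breaks, the C6-N5 bond breaks, and C8-C6 rises to a double bond. That is a lot of bond change for one step, and you can see two open questions straight away. How high is the barrier, and which side of the reaction lies lower in energy? Then comes a third question, one for anyone who reads barriers in papers: how far does each answer depend on the level of theory?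

The saddle point and the minima on both sides were optimised at B3LYP-D3(BJ)/def2-SVP, and each other level you meet here is a single point on those geometries. What follows is electronic energy at B3LYP-D3(BJ)/def2-SVP in the gas phase wherever nothing else is named, with each barrier counted from the reactant at its lowest located minimum. So how high is the pass? The calculation finds a 10.5 kcal/mol barrier in electronic energy above the reactant at its lowest located minimum at B3LYP-D3(BJ)/def2-SVP in the gas phase. For the two sides of the reaction you get a reaction energy in electronic energy between the separate, relaxed molecules of the two sides at B3LYP-D3(BJ)/def2-SVP in the gas phase that comes to -1.7 kcal/mol.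

Now take the level that differs only in its basis set. What does it give for the pass? Here the step has a 13.4 kcal/mol barrier in electronic energy above the reactant at its lowest located minimum at B3LYP-D3(BJ)/def2-TZVP//B3LYP-D3(BJ)/def2-SVP in the gas phase. Its two sides come with a reaction energy in electronic energy between the separate, relaxed molecules of the two sides at B3LYP-D3(BJ)/def2-TZVP//B3LYP-D3(BJ)/def2-SVP in the gas phase that comes to -4.7 kcal/mol. Going from B3LYP-D3(BJ)/def2-SVP to B3LYP-D3(BJ)/def2-TZVP//B3LYP-D3(BJ)/def2-SVP, in electronic energy in the gas phase, raises the barrier, counted from the reactant at its lowest located minimum, by 2.9 kcal/mol.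

Next come two levels that share another functional, each with its own basis set. Take them one at a time. The first one returns a 21.1 kcal/mol barrier in electronic energy above the reactant at its lowest located minimum at ωB97X-D/6-311+G(d,p)//B3LYP-D3(BJ)/def2-SVP in the gas phase. Alongside that barrier stands a reaction energy in electronic energy between the separate, relaxed molecules of the two sides at ωB97X-D/6-311+G(d,p)//B3LYP-D3(BJ)/def2-SVP in the gas phase that comes to -0.5 kcal/mol. Going from B3LYP-D3(BJ)/def2-SVP to ωB97X-D/6-311+G(d,p)//B3LYP-D3(BJ)/def2-SVP, in electronic energy in the gas phase, raises the barrier, counted from the reactant at its lowest located minimum, by 10.6 kcal/mol. The second one returns a 20.8 kcal/mol barrier in electronic energy above the reactant at its lowest located minimum at ωB97X-D/def2-TZVP//B3LYP-D3(BJ)/def2-SVP in the gas phase. Its two sides give a reaction energy in electronic energy between the separate, relaxed molecules of the two sides at ωB97X-D/def2-TZVP//B3LYP-D3(BJ)/def2-SVP in the gas phase that comes to -1.3 kcal/mol. Going from B3LYP-D3(BJ)/def2-SVP to ωB97X-D/def2-TZVP//B3LYP-D3(BJ)/def2-SVP, in electronic energy in the gas phase, raises the barrier, counted from the reactant at its lowest located minimum, by 10.3 kcal/mol.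

One level remains, with a functional and a basis set of its own. What do you get there? The step now shows a 24.4 kcal/mol barrier in electronic energy above the reactant at its lowest located minimum at M06-2X/6-31G(d)//B3LYP-D3(BJ)/def2-SVP in the gas phase. For the two sides the calculation has a reaction energy in electronic energy between the separate, relaxed molecules of the two sides at M06-2X/6-31G(d)//B3LYP-D3(BJ)/def2-SVP in the gas phase that comes to 4.6 kcal/mol. Finally, going from B3LYP-D3(BJ)/def2-SVP to M06-2X/6-31G(d)//B3LYP-D3(BJ)/def2-SVP, in electronic energy in the gas phase, raises the barrier, counted from the reactant at its lowest located minimum, by 13.9 kcal/mol.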